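`C[C:6](C)=[N+:9]=[N-:4].CC(C)(C)[C:7]#[C:3]C`

The forecaster thought first of the diazo carbon C6 and its two methyl groups. The step as drawn is `C[C:6](C)=[N+:9]=[N-:4].CC(C)(C)[C:7]#[C:3]C>>CC(C)(C)[C:7]1=[C:3](C)[C:6](C)(C)[N:9]=[N:4]1`. The step drawn here, read from left to right, is a 1,3-dipolar cycloaddition of a diazo compound to an alkyne. Partner A is `C[C:6](C)=[N+:9]=[N-:4]`, which bears N4, C6 and N9, and partner B is `C[C:3]#[C:7]C(C)(C)C`, which bears C3 and C7. Two bonds form, C6-C3 and N4-C7, and the drawn product is a ring of five atoms holding C7, C3, C6, N9 and N4. C7 bears the tert-butyl group and C3 bears a methyl group, while C6 keeps its two methyl groups in the ring.

The forecaster reasoned that the two methyl groups would make C6 the nucleophilic end of the dipole. It expected the C6-C3 bond to be the more advanced one at the transition state and the N4-C7 bond to lag. Only alkyl groups stand on the alkyne. The forecaster judged that no activating group would pull the barrier down. The forecaster thought that the tert-butyl group on C7 would push the N4-C7 distance out and add to the barrier. The forecaster inferred its figure for the barrier above the complex of the two partners from these two effects. It expected N4-C7 to stay the longer of the two forming bonds at the transition state, with C6-C3 the shorter. The forecaster concluded that the transition state would be early, since both forming bonds should still be long and the alkyne should still be almost straight.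

The calculation locates a transition state with a single imaginary frequency of 410i cm-1. The path runs in one stage. At the transition state the reacting atoms form a ring of five atoms. Of the stretching of the two forming bonds in the imaginary mode, C6-C3 makes up 60%, and of the stretching of the two forming bonds in the imaginary mode, N4-C7 makes up 40%. In the optimised structure the carbon-carbon contact appears as C6-C3 measuring 2.33 Å at the transition state. The forecast of 2.22 Å for C6-C3 came out 0.11 Å too short, which counts as a hit. The contact on the nitrogen side appears as N4-C7 measuring 2.32 Å. The forecast of 2.58 Å for N4-C7 came out 0.26 Å too long. In the finished ring the calculation has C6-C3 measuring 1.51 Å at the product end of the path and N4-C7 measuring 1.44 Å.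

Now the energy of the step. Energies are given in electronic energy at ωB97M-V/def2-TZVP//B3LYP-D3(BJ)/def2-SVP in the gas phase and a barrier is counted from the complex of the two partners, unless something else is named. The calculation assigns the step a barrier that comes to 19.3 kcal/mol in electronic energy above the complex of the two partners at ωB97M-V/def2-TZVP//B3LYP-D3(BJ)/def2-SVP in the gas phase. The blind forecast of 20.0 kcal/mol for the barrier in electronic energy above the complex of the two partners at ωB97M-V/def2-TZVP//B3LYP-D3(BJ)/def2-SVP in the gas phase came out 0.7 kcal/mol too high, which counts as a hit. The step as a whole carries a -54.1 kcal/mol reaction energy in electronic energy between the minima at the two ends of the path at ωB97M-V/def2-TZVP//B3LYP-D3(BJ)/def2-SVP in the gas phase.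

How far have the bonds come at the transition state? The bond orders are of Wiberg's kind, in the IAO basis and the charges are IAO charges, at B3LYP-D3(BJ)/def2-SVP. The bond order of C6-C3 at the transition state, 0.26, and that of N4-C7, 0.24, are about the same. The bonds of the partners appear with C6-N9 with a bond order of 1.29 at the transition state, C3-C7 with a bond order of 2.51 and N9-N4 with a bond order of 2.26. The transition state has a synchronicity of 0.92 at the transition state. Along the path to the product, C6-C3 has covered 27% of the way to its product bond order at the transition state, and N4-C7 has covered 22% of the way to its product bond order. The two forming bonds have made 24% of their change in bond order on average. The blind forecast that the transition state would be early holds: the transition state is early.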